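In `C[C:1](C#N)=[N+:3]=[N-:6].c1coc([C:4]#[N:7])n1>>C[C@:1]1(C#N)[N:3]=[N:6][N:7]=[C:4]1c1ncco1`, C1-C4 and N6-N7 are the two bonds to be made. C1 is the diazo carbon, which carries the methyl group and one cyano group. C4 is the carbon of the other cyano group, the one on the oxazole ring. No drawn bond breaks outright, but C1-N3 drops to a single bond and the triple bond C4-N7 ends as a double bond. The product has a five-membered ring made of C1, N3, N6, N7 and C4.

The step drawn here, read from left to right, is a 1,3-dipolar cycloaddition of a diazo compound to a cyano group.

Before planning anything around this step, I want to know what it costs. How high is the barrier? Which kind of energy am I quoting, and where does the count start?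

For the numbers that come next, the level is ωB97M-V/def2-TZVP//B3LYP-D3(BJ)/def2-SVP in the gas phase, the energies are given in electronic energy and a barrier is counted from the separated molecules, unless something else is named. On that basis the calculation has a barrier that comes to 17.0 kcal/mol in electronic energy above the separated molecules at ωB97M-V/def2-TZVP//B3LYP-D3(BJ)/def2-SVP in the gas phase.

That is the bare electronic figure, and the corrections come on one at a time. Zero-point energy is the first of them. With it the step faces a barrier that comes to 17.9 kcal/mol in electronic energy with zero-point energy above the separated molecules at ωB97M-V/def2-TZVP//B3LYP-D3(BJ)/def2-SVP in the gas phase. Next comes a barrier that comes to 17.2 kcal/mol in enthalpy above the separated molecules at ωB97M-V/def2-TZVP//B3LYP-D3(BJ)/def2-SVP in the gas phase.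

The quantity that goes into a rate is the gap between the transition state and the starting molecules once temperature and molecular motion are counted in.

In the harmonic treatment the step faces a barrier that comes to 31.4 kcal/mol in free energy (harmonic, 1 atm) above the separated molecules at ωB97M-V/def2-TZVP//B3LYP-D3(BJ)/def2-SVP in the gas phase. Low modes can also be handled after Grimme. That treatment brings a barrier that comes to 31.8 kcal/mol in free energy (low modes after Grimme, 1 atm) above the separated molecules at ωB97M-V/def2-TZVP//B3LYP-D3(BJ)/def2-SVP in the gas phase. The remaining setting is the standard state. With the other standard state I read a barrier that comes to 29.5 kcal/mol in free energy (harmonic, 1 M) above the separated molecules at ωB97M-V/def2-TZVP//B3LYP-D3(BJ)/def2-SVP in the gas phase. With the low modes handled after Grimme as well, the entry is a barrier that comes to 29.9 kcal/mol in free energy (low modes after Grimme, 1 M) above the separated molecules at ωB97M-V/def2-TZVP//B3LYP-D3(BJ)/def2-SVP in the gas phase.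

So far the count has run from the separated molecules. The two partners can also sit together first, and the count can begin there. Starting there, the calculation finds a barrier that comes to 23.8 kcal/mol in electronic energy above the complex of the two partners at ωB97M-V/def2-TZVP//B3LYP-D3(BJ)/def2-SVP in the gas phase. The same complex in free energy gives a barrier that comes to 27.0 kcal/mol in free energy (harmonic, 1 M) above the complex of the two partners at ωB97M-V/def2-TZVP//B3LYP-D3(BJ)/def2-SVP in the gas phase.

How far apart do the two zeros lie?

Counted from the complex of the two partners the barrier in electronic energy at B3LYP-D3(BJ)/def2-SVP in the gas phase is 8.6 kcal/mol higher than counted from the separated molecules. One caution: in a basis of this size each partner borrows the other's basis functions once the two are close, which lowers the complex and the transition state by a few kcal/mol against the separated molecules (basis-set superposition).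

Where does the step lead?

The step has a reaction energy of -2.1 kcal/mol in electronic energy between the minima at the two ends of the path at B3LYP-D3(BJ)/def2-SVP in the gas phase. It has a reaction energy of -8.6 kcal/mol in electronic energy between the minima at the two ends of the path at ωB97M-V/def2-TZVP//B3LYP-D3(BJ)/def2-SVP in the gas phase.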